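In `C[CH:5]=[CH2:7].C=[C:1]=[C:6](O)[CH2:8]O>>C=[C:1](/[C:6](O)=[CH:8]\O)[CH:5](C)[CH3:7]`, the bonds to be made are C5-C1 and C7-H8, and the bond to be broken is C8-H8. The steps of one class all share one pattern of changing bonds between the same elements; in this step a carbon-carbon bond forms, a carbon-hydrogen bond forms, a carbon-hydrogen bond breaks, a carbon-carbon single bond becomes a double bond and two carbon-carbon double bonds become single bonds; the members are steps that start from two molecules, taken from a public data set and computed anew. Membership goes by the changing bonds and by which of them share an atom, not by what else the molecules bear; the largest member has 10 non-hydrogen atoms. One molecule, `[CH2:7]=[CH:5]C`, is propene: C5 is its inner alkene carbon and bears the methyl group and one hydrogen, and C7 is its terminal methylene carbon. The other, `C=[C:1]=[C:6](O)[CH2:8]O`, is an allene whose central carbon C1 is double-bonded to a terminal methylene carbon on one side and to C6 on the other. C6 bears a hydroxyl group and is singly bonded to C8, and C8 bears a second hydroxyl group, H8 and one further hydrogen. C5-C7 drops to a single bond, C6-C1 drops to a single bond, and C6-C8 rises to a double bond. At the saddle point, C1, C5, C7, H8, C8 and C6 form a ring of six atoms. In the product, `C=[C:1](/[C:6](O)=[CH:8]\O)[CH:5](C)[CH3:7]`, C7 is a methyl carbon carrying the former H8, and C5 is the centre of an isopropyl group on C1. C6 and C8 form an enediol unit, each bearing one hydroxyl group, and C8 bears one hydrogen. Both barriers are electronic energies in the gas phase, counted from the separated molecules, on geometries from B3LYP-D3(BJ)/def2-SVP. Between B3LYP-D3(BJ)/def2-SVP and ωB97M-V/def2-TZVP this step's barrier moves by +8.0 kcal/mol: from 24.9 kcal/mol to 32.9 kcal/mol. For that change the class's median is +8.4 kcal/mol over 41 steps computed alike; eight of ten lie between +7.5 kcal/mol and +10.1 kcal/mol; this step lies inside that span. For a next step of this class computed alike, add the class's median to its barrier at B3LYP-D3(BJ)/def2-SVP and allow 1.7 kcal/mol either way for the barrier at ωB97M-V/def2-TZVP: the sum lay that near in eight of ten or more of the steps counted. If nothing is added, this step's barrier at B3LYP-D3(BJ)/def2-SVP is 8.0 kcal/mol off the one at ωB97M-V/def2-TZVP; with the median added the sum reads 33.3 kcal/mol and misses by 0.4 kcal/mol: within the allowance. This step is one of the 41 steps counted.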